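I begin with the drawing: `C[C:8](C)=[N+:9]=[N-:5].COC(OC)[C:1]#[C:7]C>>COC(OC)[C:1]1=[C:7](C)[N:5]=[N:9][C:8]1(C)C`. On the left, C8 carries two methyl groups and is bonded to N9, and N5 stands at the end of that chain. N9 bears the formal plus charge and N5 the formal minus charge. In the other molecule, C1 carries a carbon with two methoxy groups, and C7 carries a methyl group. Two bonds form: C8-C1 and N5-C7. These join the ends of the two molecules, so a ring closes. The drawn ring has five atoms: C1, C7, N5, N9 and C8. C8-N9 drops to a single bond. C1-C7 is triple on the left and double on the right.

As drawn, from left to right, this step is a 1,3-dipolar cycloaddition of a diazo compound to an alkyne.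

Now my questions. How high is the barrier? What happens to that number when I change the kind of energy? Where does the step end?

I need a frame before any energy. Here the level is ωB97M-V/def2-TZVP//B3LYP-D3(BJ)/def2-SVP in the gas phase, energies are told in electronic energy and a barrier is measured from the separated molecules, save where something else is named. I start from the bare electronic energy. The calculation finds a barrier that comes to 11.5 kcal/mol in electronic energy above the separated molecules at ωB97M-V/def2-TZVP//B3LYP-D3(BJ)/def2-SVP in the gas phase.

Next I add the zero-point energy. With that term in place I have a barrier that comes to 12.8 kcal/mol in electronic energy with zero-point energy above the separated molecules at ωB97M-V/def2-TZVP//B3LYP-D3(BJ)/def2-SVP in the gas phase. The barrier, counted from the separated molecules, rises by 1.3 kcal/mol when electronic energy with zero-point energy takes the place of electronic energy at B3LYP-D3(BJ)/def2-SVP in the gas phase.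

Then comes enthalpy. The enthalpy of activation is the enthalpy of the saddle point minus that of the separated molecules, with zero-point and thermal energy included. For this step I write down a barrier that comes to 12.1 kcal/mol in enthalpy above the separated molecules at ωB97M-V/def2-TZVP//B3LYP-D3(BJ)/def2-SVP in the gas phase. The barrier, counted from the separated molecules, moves by 0.6 kcal/mol when enthalpy takes the place of electronic energy at B3LYP-D3(BJ)/def2-SVP in the gas phase: the two values count as about the same.

Free energy is my next stop, and I take the harmonic treatment. Here I arrive at a barrier that comes to 26.5 kcal/mol in free energy (harmonic, 1 atm) above the separated molecules at ωB97M-V/def2-TZVP//B3LYP-D3(BJ)/def2-SVP in the gas phase. The barrier, counted from the separated molecules, rises by 15.0 kcal/mol when free energy (harmonic, 1 atm) takes the place of electronic energy at B3LYP-D3(BJ)/def2-SVP in the gas phase.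

Now I change the treatment of the low modes and keep everything else. The calculation has a barrier that comes to 26.6 kcal/mol in free energy (low modes after Grimme, 1 atm) above the separated molecules at ωB97M-V/def2-TZVP//B3LYP-D3(BJ)/def2-SVP in the gas phase.

The standard state is my last switch. With the harmonic modes I hold a barrier that comes to 24.6 kcal/mol in free energy (harmonic, 1 M) above the separated molecules at ωB97M-V/def2-TZVP//B3LYP-D3(BJ)/def2-SVP in the gas phase. With the Grimme treatment I hold a barrier that comes to 24.8 kcal/mol in free energy (low modes after Grimme, 1 M) above the separated molecules at ωB97M-V/def2-TZVP//B3LYP-D3(BJ)/def2-SVP in the gas phase.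

Now I go to the end of the path, the ring on the right. The step has a reaction energy of -56.3 kcal/mol in electronic energy between the minima at the two ends of the path at ωB97M-V/def2-TZVP//B3LYP-D3(BJ)/def2-SVP in the gas phase. The step also has a reaction energy of -50.7 kcal/mol in electronic energy between the minima at the two ends of the path at B3LYP-D3(BJ)/def2-SVP in the gas phase.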